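`F[C:8]([CH:4]=[CH2:3])=[CH2:9].C=CC(=O)[CH:2]=[CH2:5]>>C=CC(=O)[C@@H:2]1[CH2:9][C:8](F)=[CH:4][CH2:3][CH2:5]1`

`Cl[C:8]([CH:4]=[CH2:3])=[CH2:9].C=CC(=O)[CH:2]=[CH2:5]>>C=CC(=O)[C@@H:2]1[CH2:9][C:8](Cl)=[CH:4][CH2:3][CH2:5]1`

Each of the two reactions drawn here, read from left to right, is a Diels-Alder reaction.

In both reactions the dienophile is the same molecule, divinyl ketone: a carbonyl carbon bearing two vinyl groups. One of these vinyl groups reacts; its atoms are labelled C2 and C5, and C2 is the carbon joined to the carbonyl carbon. The diene in each reaction is a chain of four carbons, C9, C8, C4 and C3, with double bonds at C8-C9 and C3-C4 and a single bond at C4-C8. Two bonds form, C3-C5 and C9-C2, and no bond breaks outright. Each of C3-C4, C8-C9 and C5-C2 drops to a single bond, and C4-C8 rises to a double bond. The one group that differs is the halogen on C8: a fluorine atom in the fluoro member, a chlorine atom in the chloro member. C8 forms no new bond itself; it is an inner carbon of the diene and stands next to C9, one end of the new bond C9-C2. Each product is a cyclohexene whose six ring atoms are C2, C9, C8, C4, C3 and C5. The halogen remains on C8, at the ring double bond C4-C8, and C2 carries the carbonyl group with its unreacted vinyl group.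

The two barriers have one kind of zero: the separated molecules; electronic energy and the gas phase hold for every barrier here; at 1.0 kcal/mol or less a gap counts as too close to call; the geometries come from B3LYP-D3(BJ)/def2-SVP for both levels.

At B3LYP-D3(BJ)/def2-SVP, the fluoro member has a barrier of 9.2 kcal/mol and the chloro member one of 8.1 kcal/mol; the chloro member's is the lower by 1.1 kcal/mol.

The fluoro member comes to a barrier of 12.8 kcal/mol at B3LYP-D3(BJ)/def2-TZVP, the chloro member to one of 11.9 kcal/mol: the two lie 0.9 kcal/mol apart, too close to call.

With the change of level the fluoro member's barrier moves by +3.6 kcal/mol and the chloro member's by +3.8 kcal/mol; the gap between the two, counted as the chloro member's barrier less the fluoro member's, changes from -1.1 kcal/mol to -0.9 kcal/mol, by 0.2 kcal/mol.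

For the 3,505 pairs counted in this class, which 3,749 reactions make up, the median size of a barrier's move is 4.1 kcal/mol, that of a gap's move 0.3 kcal/mol; 0.7 kcal/mol or less holds for eight of ten gaps; 2,051 of the pairs have a gap that is called at B3LYP-D3(BJ)/def2-SVP: at B3LYP-D3(BJ)/def2-TZVP the order is kept in 1,809 of these, turned round in 2 and too close to call in 240; this pair is among those counted.

Should a further pair of this class come up, carry the gap over from B3LYP-D3(BJ)/def2-SVP to B3LYP-D3(BJ)/def2-TZVP unchanged and allow 0.7 kcal/mol, which covers eight cases of ten; a barrier by itself moves by 4.1 kcal/mol in the median, at least twice as far as a gap (0.3 kcal/mol); the 0.7 kcal/mol comes from the spread of the gaps' moves and holds nothing of the error of either level.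

Here the gap moves by 0.2 kcal/mol and so lies within the 0.7 kcal/mol that eight of ten keep; and the order that is called at B3LYP-D3(BJ)/def2-SVP cannot be called at B3LYP-D3(BJ)/def2-TZVP.

How often such an estimate holds was counted on some computed cases of the class; for further cases it may hold less often.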